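What the forecaster had before it in this case were the structures, the bonds that change, the level and the medium; what it lacked was every number of the calculation. The reaction as drawn is `C[CH:2]([CH3:5])[S@@+:1](C)[CH-:9]c1ccc([N+](=O)[O-])cc1>>C[CH:2]=[CH2:5].C[S:1][CH2:9]c1ccc([N+](=O)[O-])cc1`. The step drawn here, read from left to right, is an alpha',beta elimination of a free sulfonium ylide over five centres, the ylide carbon taking the beta hydrogen, giving an alkene and a sulfide. The drawing can be read without any computation. S1 carries a methyl group, the isopropyl carbon C2 and the ylide carbon C9, and C9 bears the para-nitrophenyl ring. S1 has the formal positive charge and C9 the formal negative charge. C5 is a methyl carbon on C2, and it holds H5. H5-C9 forms, while H5-C5 and C2-S1 break. C5-C2 rises to a double bond.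

The forecaster pictured C9 acting as an internal base on H5 and C2-S1 cleaving in the same motion. The forecaster reasoned that the nitrophenyl ring would make C9 a rather weak base and push the barrier up. It reasoned that the secondary carbon C2 should leave readily. It judged that the change from a charge-separated reactant to two neutral molecules should make the step strongly exothermic. The forecaster reasoned that such a step should have its hydrogen transfer roughly midway at the transition state and that C2-S1 should have stretched already since a sulfur leaving group should loosen early. The forecaster expected a barrier set by these opposing influences. It expected H5-C5 to be clearly stretched and C2-S1 to lie beyond a normal single bond. The forecaster concluded that the transition state as a whole should be central.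

The height of the step is the first matter to settle. Unless the sentence names something else, read every energy as electronic energy at ωB97M-V/def2-TZVP on geometries from B3LYP-D3(BJ)/def2-SVP in the gas phase and every barrier as measured from the minimum at the reactant end of the path. The calculation gives a 24.8 kcal/mol barrier in electronic energy above the minimum at the reactant end of the path at ωB97M-V/def2-TZVP//B3LYP-D3(BJ)/def2-SVP in the gas phase. The blind forecast of 24.0 kcal/mol for the barrier in electronic energy above the minimum at the reactant end of the path at ωB97M-V/def2-TZVP//B3LYP-D3(BJ)/def2-SVP in the gas phase was 0.8 kcal/mol too low, which counts as a hit.

Next come the two breaking bonds, beginning on the hydrogen side. The optimised structures have an H5-C5 distance of 1.10 Å at the reactant end of the path and an H5-C5 distance of 1.25 Å at the transition state. The forecast of 1.38 Å for H5-C5 was 0.13 Å too long. On the sulfur side, the structures show a C2-S1 distance of 1.90 Å at the reactant end of the path and a C2-S1 distance of 2.52 Å at the transition state. The forecast of 2.35 Å for C2-S1 was 0.17 Å too short. The bond under construction at C9 appears with an H5-C9 distance of 1.60 Å, and the path ends with an H5-C9 distance of 1.10 Å at the product end of the path.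

The look of the transition state is the last matter. By bond order is meant the Wiberg bond order in the IAO basis, by charge the IAO charge, at B3LYP-D3(BJ)/def2-SVP. In the calculation the transition state has H5-C9 with a bond order of 0.29 at the transition state, H5-C5 with a bond order of 0.63 and C2-S1 with a bond order of 0.32. The carbon pair of the alkene shows C5-C2 with a bond order of 1.31. The charge on sulfur appears as S1 with a charge of 0.72 e at the reactant end of the path beside S1 with a charge of 0.35 e at the transition state. The ylide carbon appears as C9 with a charge of -0.56 e at the reactant end of the path beside C9 with a charge of -0.40 e at the transition state. H5-C9 has made 31% of its change in bond order, and H5-C5 has made 34% of its change in bond order. C2-S1 has made 60% of its change in bond order. The three forming and breaking bonds have made 42% of their change in bond order on average. The blind forecast that the transition state would be central holds: the transition state is central.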